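Notes to self on one step, drawn with its labels: `C/[C:5](=[CH:1]\O)[CH2:4][N:7]=O>>C[C:5]1([N:7]=O)[CH:1](O)[CH2:4]1`.

On seeing these structures the forecaster thought of a ring closure with a shift built into it. The nitroso group would leave C4 for C5 as C1 swung toward C4, all in one compact event. The forecaster pictured the nitrogen bridging C4 and C5 over the course of that event.

Before going on, what the drawing itself says. The nitroso group sits on C4 in the reactant and on C5 in the product. C1 carries the hydroxyl group and C5 carries the methyl group on both sides of the arrow. Two bonds form, C4-C1 and C5-N7. C4-N7 breaks, and C5-C1 drops to a single bond. In the product C1, C4 and C5 make up a three-membered ring.

Back to the reasoning, barrier part. The forecaster judged the carbon-nitrogen bond at C4 to be fairly weak and open to loosening. It reasoned that the reactant would lose its enol conjugation on the way to the product, and that the new ring would cost energy, so the step should run uphill in electronic energy. The forecaster argued that moving a nitroso group across a carbon-carbon bond while closing such a ring would offer no strong driving stabilisation. It expected a barrier of the kind a pericyclic-like rearrangement would have, and it set that apart from the barrier of a simple addition.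

Then the shape of the saddle point. Because the step should be uphill, the forecaster expected a transition state that resembled the product. It reasoned that much of the ring would have to form before the new carbon-nitrogen bond was secured. The forecaster expected C4-C1 to be well shortened by then and C5-N7 to be similarly partial. The nitrogen should sit nearly symmetrically between C4 and C5 with the ring largely closed.

Now the calculation, energy to start with. What follows is electronic energy at M06-2X/def2-TZVP on geometries from B3LYP-D3(BJ)/def2-SVP in the gas phase wherever nothing else is named, with each barrier counted from the minimum at the reactant end of the path. The saddle point carries a single imaginary frequency of 531i cm-1, and the path has a single stage. How high does it stand? On the geometries optimised at B3LYP-D3(BJ)/def2-SVP, the saddle point's and those of the minima on both sides, the barrier in electronic energy above the minimum at the reactant end of the path in the gas phase comes to 60.1 kcal/mol at B3LYP-D3(BJ)/def2-SVP, 68.5 kcal/mol at ωB97M-V/def2-TZVP and 68.9 kcal/mol at M06-2X/def2-TZVP. The blind forecast of 55.0 kcal/mol for the barrier in electronic energy above the minimum at the reactant end of the path at M06-2X/def2-TZVP//B3LYP-D3(BJ)/def2-SVP in the gas phase came out 13.9 kcal/mol too low. For the step as a whole the calculation has a reaction energy of 4.4 kcal/mol in electronic energy between the minima at the two ends of the path at M06-2X/def2-TZVP//B3LYP-D3(BJ)/def2-SVP in the gas phase.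

Geometry next, one bond at a time, since each distance has its own story to keep straight. The ring-closing contact comes out with a C4-C1 distance of 2.33 Å at the transition state, set against a C4-C1 distance of 1.48 Å at the product end of the path. The blind forecast of 2.00 Å for C4-C1 at the transition state came out 0.33 Å too short. For the nitrogen's new partner the optimised structure has a C5-N7 distance of 1.65 Å, set against a C5-N7 distance of 1.44 Å at the product end of the path. The blind forecast of 2.00 Å for C5-N7 at the transition state came out 0.35 Å too long. The bond on its way out starts from a C4-N7 distance of 1.50 Å at the reactant end of the path and stands at a C4-N7 distance of 2.03 Å at the transition state. Worth writing down for the nitrogen's two contacts: C5-N7 at the transition state, 1.65 Å, is shorter than C4-N7, 2.03 Å. The nitrogen sits less symmetrically than the forecaster expected, nearer to C5.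

What moves in the saddle-point vibration? Of the stretching of the three forming and breaking bonds in the imaginary mode, C5-N7 makes up 49%. Same mode, the other two: of the stretching of the three forming and breaking bonds in the imaginary mode, C4-N7 makes up 36%. And for the ring-closing contact, of the stretching of the three forming and breaking bonds in the imaginary mode, C4-C1 makes up 15%.

Electrons now, and the definitions belong here. The bond orders are of Wiberg's kind, in the IAO basis and the charges are IAO charges, at B3LYP-D3(BJ)/def2-SVP. Charges go in pairs, each atom at both points on the path. The carbon that gives up the nitrogen has -0.17 e on C4 at the reactant end of the path, then -0.36 e on C4 at the transition state. The carbon that receives it has -0.08 e on C5 at the reactant end of the path, then 0.03 e on C5 at the transition state. The nitrogen itself has 0.08 e on N7 at the reactant end of the path, then 0.05 e on N7 at the transition state.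

Bond orders at the saddle point, the three bonds on the move in one list: C4-C1 with a bond order of 0.26, C5-N7 with a bond order of 0.69 and C4-N7 with a bond order of 0.51. The drawn double bond appears as C5-C1 with a bond order of 1.23. How far has each bond come? C4-C1 has made 25% of its change in bond order. C5-N7 has made 64% of its change in bond order. C4-N7 has made 48% of its change in bond order. Contrary to the forecaster's guess, the ring closure at C4-C1 lags behind the new C5-N7 bond. On average the three forming and breaking bonds stand at 46% of their change in bond order. The blind forecast that the transition state would be late does not hold: this is a central transition state.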